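The forecaster could see the drawn structures, the bonds that change, the level and the medium. It could see no number from the calculation. I have the same drawing in front of me: `c1ccc([C:2]2=[CH:3][C@@H:4]3O[C@H:7]2[CH:5]=[CH:8]3)nc1>>[CH:8]#[CH:5].c1ccc(-[c:2]2[cH:7]o[cH:4][cH:3]2)nc1`.

The step drawn here, read from left to right, is a retro-Diels-Alder loss of an alkyne from a 7-oxanorbornadiene to a furan.

I read the reactant atom by atom. An oxygen bridges C4 and C7. These are the two bridgehead carbons, and each carries one hydrogen. C2 and C3 form one two-carbon bridge, and C5 and C8 form the other. The pyridyl group stands on C2. C7 is bonded to C2 and C5, while C4 is bonded to C3 and C8. So C7-C5 lies on the side of the pyridyl group. C7-C5 breaks. C4-C8 breaks. C5 and C8 leave as acetylene. The oxygen, C4, C3, C2 and C7 remain as a five-membered ring, the furan, and the pyridyl group stays on C2. I commit to that reading and turn to the reasoning made from it.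

The forecaster reasoned that this fragmentation would have a strong driving force. It reasoned that a strongly exothermic step should reach its transition state early. It expected the breaking bonds to be stretched beyond a normal single bond at that point. It expected the furan ring to be unfinished there. The forecaster judged that the remote pyridyl group would lower the barrier slightly. It expected C7-C5 to end up slightly longer than C4-C8, since the substituted side should carry a developing partial charge better. From cage fragmentations to furans it inferred a figure for the barrier.

Now I take the calculation, one item at a time: geometry, then electrons, then energy. I begin with the intact cage. It shows a C7-C5 distance of 1.55 Å at the reactant end of the path and a C4-C8 distance of 1.55 Å.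

The next question is the shape of the path. The path runs in one stage. The saddle point carries a single imaginary frequency of 558i cm-1. I want to know what moves in that mode. Of the stretching of the two breaking bonds in the imaginary mode, C7-C5 makes up 60%.

Now the lengths, one bond at a time. The optimised structure has a C7-C5 distance of 2.05 Å at the transition state. The forecast of 2.19 Å for C7-C5 is 0.14 Å longer than the calculated value and counts as a hit. The second breaking bond comes out with a C4-C8 distance of 2.27 Å. The forecast of 2.14 Å for C4-C8 is 0.13 Å shorter than the calculated value and counts as a hit. The forecast that C7-C5 would be the longer of the two does not hold, however: C4-C8 is longer.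

Lengths leave the electrons out, so I go on to bond orders and charges. The charges are IAO charges and the bond orders are of Wiberg's kind, in the IAO basis, at B3LYP-D3(BJ)/def2-SVP. For the breaking bonds the calculation shows a C7-C5 bond order of 0.44 at the transition state and a C4-C8 bond order of 0.34. Inside the ring of the coming furan I read a C7-C2 bond order of 1.24, a C3-C4 bond order of 1.35 and a C2-C3 bond order of 1.46. The departing unit has a C8-C5 bond order of 2.49.

How far along is all this? C7-C5 stands at 55% of its change in bond order. C4-C8 stands at 64% of its change in bond order. On average the two breaking bonds stand at 60% of their change in bond order. I also note a synchronicity of 0.92 at the transition state. Concerning the position of the saddle point, the blind forecast that the transition state would be early does not hold: the saddle point is central.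

Next the charges, each atom beside its own starting value. The departing carbon C8 has -0.16 e on C8 at the reactant end of the path, then -0.23 e on C8 at the transition state. Its partner C5 has -0.15 e on C5 at the reactant end of the path, then -0.20 e on C5 at the transition state. On the ring side, C7 has 0.08 e on C7 at the reactant end of the path, then 0.07 e on C7 at the transition state. The other bridgehead, C4, has 0.08 e on C4 at the reactant end of the path, then 0.05 e on C4 at the transition state.

What remains is the energy. Energies are given in enthalpy at ωB97M-V/def2-TZVP//B3LYP-D3(BJ)/def2-SVP in the gas phase, unless something else is named, and a barrier is counted from the minimum at the reactant end of the path. For the step as a whole the calculation gives a reaction energy of 11.1 kcal/mol in enthalpy between the minima at the two ends of the path at ωB97M-V/def2-TZVP//B3LYP-D3(BJ)/def2-SVP in the gas phase. The forecast of a strongly exothermic step does not hold at this level: between these minima the step is endothermic. The climb itself comes out as a barrier in enthalpy above the minimum at the reactant end of the path at ωB97M-V/def2-TZVP//B3LYP-D3(BJ)/def2-SVP in the gas phase that comes to 38.9 kcal/mol. The blind forecast of 27.0 kcal/mol for the barrier in enthalpy above the minimum at the reactant end of the path at ωB97M-V/def2-TZVP//B3LYP-D3(BJ)/def2-SVP in the gas phase lies 11.9 kcal/mol under the calculated value.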